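Student: How high is the barrier when `C[C:2](C)=[NH:4]` and `[H]/N=[CH:3]/[CH:5]=O` combine, and how does the number depend on the level that is asked?

Tutor: Start with the ring in which the bonds change. At the saddle point the reacting atoms C2, C3, C5 and N4 form a ring of four atoms. Read the step off the labelled reaction, `C[C:2](C)=[NH:4].[H]/N=[CH:3]/[CH:5]=O>>[H]/N=[CH:3]/[C:2](C)(C)[NH:4][CH:5]=O`. In `C[C:2](C)=[NH:4]` the carbon C2 carries two methyl groups and is doubly bonded to N4. In `[H]/N=[CH:3]/[CH:5]=O` the imine carbon C3 is joined directly to the formyl carbon C5. Around the ring, C2-C3 forms and N4-C5 forms, while C5-C3 breaks. The double bond C2-N4 drops to a single bond. The outcome is `[H]/N=[CH:3]/[C:2](C)(C)[NH:4][CH:5]=O`, in which C2 and N4 stand between the two carbons that were neighbours in the aldehyde.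

Now the energy needs a convention. Here barriers are counted from the separated molecules; unless something else is named they are given in electronic energy, in the gas phase, at B3LYP-D3(BJ)/def2-SVP. That level is also the one at which the saddle point and the minima on both sides were optimised; the other levels are single points on those structures.

What does the climb cost at the geometry's own level? The calculation finds a barrier of 47.6 kcal/mol in electronic energy above the separated molecules at B3LYP-D3(BJ)/def2-SVP in the gas phase.

What does the dispersion term contribute? Here, at B3LYP-D3(BJ)/def2-SVP, in electronic energy, the D3(BJ) dispersion term lowers the barrier, counted from the separated molecules, by 6.8 kcal/mol. With that term left out, the result is a barrier of 54.4 kcal/mol in electronic energy above the separated molecules at B3LYP/def2-SVP//B3LYP-D3(BJ)/def2-SVP in the gas phase.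

And with the remaining level, on the same structures? The single points yield a barrier of 51.7 kcal/mol in electronic energy above the separated molecules at M06-2X/def2-TZVP//B3LYP-D3(BJ)/def2-SVP in the gas phase. As for the shift against the geometry's own level, going from B3LYP-D3(BJ)/def2-SVP to M06-2X/def2-TZVP//B3LYP-D3(BJ)/def2-SVP, in electronic energy in the gas phase, raises the barrier, counted from the separated molecules, by 4.1 kcal/mol.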